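Methyl member: `C[c:3]1[n:11][n:2][cH:1][n:8][n:10]1.C[CH:5]=[CH2:4]>>C[C@:3]12[N:11]=[N:2][C@H:1]([N:8]=[N:10]1)[CH2:4][C@@H:5]2C`. Carbamoyl member: `C[c:3]1[n:11][n:2][cH:1][n:8][n:10]1.NC(=O)[CH:5]=[CH2:4]>>C[C@@:3]12[N:11]=[N:2][C@@H:1]([N:8]=[N:10]1)[CH2:4][C@H:5]2C(N)=O`. Taken from left to right as drawn, each of the two reactions is a Diels-Alder reaction of an azine with an alkene or allene.

One change between the two: the methyl group on C5 in the methyl member is a carbamoyl group in the carbamoyl member. Left-hand side, in both members: two separate molecules. One is the azine, a six-membered ring running C3, N11, N2, C1, N8, N10, so four nitrogens and two carbons. The other is the alkene, its double bond between C5 and C4, with C4 the methylene end. Right-hand side, in both members: one bicyclic molecule, with C1 and C3 as bridgeheads and three bridges between them: N11 and N2, N10 and N8, C4 and C5. New on the right: C3-C5 forms and C1-C4 forms, two new bonds joining the two molecules. No connection between atoms is gone. C5-C4 drops to a single bond. C3-N10, C3-N11, N8-C1 and N2-C1 each drop to a single bond. N10-N8 rises to a double bond, and N11-N2 rises to a double bond. The changed group stands directly on an atom whose bonds change: on the left on C5 of the double bond, on the right on C5 of the bridge, bonded to C3 and C4.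

The same structures, those optimised in the gas phase, are used in both media; which member has the lower, that is the more negative, reaction energy is said only for differences above 1.0 kcal/mol; either member's reaction energy is a difference between the separate, relaxed molecules of the two sides: right-hand side less left-hand side; only the medium changes; the reaction energies stay electronic and at B3LYP-D3(BJ)/def2-SVP. In the gas phase the reaction energy of the methyl member is -22.6 kcal/mol and that of the carbamoyl member -22.9 kcal/mol: a difference of 0.3 kcal/mol, too close to call. Taken in a conductor-like polarizable continuum model of toluene, the reaction energy is -22.3 kcal/mol in the methyl member's case and -21.0 kcal/mol in the carbamoyl member's; the two differ by 1.3 kcal/mol, with the methyl member the lower. The difference, the carbamoyl member's reaction energy less the methyl member's, is what a formal exchange would cost or give: the carbamoyl member's reaction forwards together with the methyl member's backwards. The step from the gas phase to the conductor-like model of toluene changes the reaction energy of the methyl member by +0.3 kcal/mol and that of the carbamoyl member by +1.9 kcal/mol; the difference was -0.3 kcal/mol and becomes +1.3 kcal/mol: a change of 1.6 kcal/mol. For 319 counted pairs from 277 reactions of the class, 0.4 kcal/mol is the median size of a difference's change, 0.9 kcal/mol that of a reaction energy's shift; in eight pairs out of ten the change is 0.7 kcal/mol or less; 233 pairs can be ranked in the gas phase, and in the conductor-like model of toluene the ranking is unchanged in 217, reversed in none and lost, as too close, in 16; this pair was itself counted for the class. For one more pair from the class, carry the difference in the gas phase over unchanged; eight times out of ten the difference in the conductor-like model of toluene lies within 0.7 kcal/mol of that; of the 233 ranked pairs the ranking survives in 217; a difference changes by 0.4 kcal/mol in the median, a reaction energy on its own shifts by 0.9 kcal/mol: at least twice as much; what is measured is the change of medium, not the error of the continuum model. Held against that rule, this pair's difference changes by 1.6 kcal/mol, outside the rule's 0.7 kcal/mol; and a ranking is possible in the conductor-like model of toluene (the methyl member lower) but not in the gas phase.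

How often such an estimate holds was counted on some computed cases of the class; for further cases it may hold less often.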